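Question: for the rearrangement `[H]/N=[C:2](/[C:1](OC)=[CH2:5])[CH3:8]>>[H]/N=[C:2]1\[CH2:5][C:1]1(OC)[CH3:8]`, what did a forecast made from the structures alone say about the saddle point and the barrier, and what does the calculation give?

The forecaster could see the two drawn structures, the list of changing bonds, the level and the medium. It could see no computed energy, no length and no bond order. The drawn structures show this. In the reactant `[H]/N=[C:2](/[C:1](OC)=[CH2:5])[CH3:8]` the imine carbon C2 carries the methyl carbon C8 and is bonded to C1. C1 carries the methoxy group and a double bond to the methylene carbon C5. In the product `[H]/N=[C:2]1\[CH2:5][C:1]1(OC)[CH3:8]` the atoms C1, C2 and C5 make up a three-membered ring, and C8 stands on C1. Between the two pictures C8-C2 breaks. C8-C1 forms. C2-C5 forms and thereby makes the ring. C1-C5 drops to a single bond. The reacting atoms C1, C2, C5 and C8 form a ring of four atoms at the saddle point.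

The forecaster reasoned that the methyl group would have to bridge C2 and C1 while the small ring was being built. It thought that a methyl group migrates poorly since it has no lone pair or pi system to steady a bridged arrangement, so the bridging should be costly. The forecaster argued that the methoxy group and the imine nitrogen could help somewhat, but that neither could make up for the lost conjugation and the cost of the small ring. The forecaster concluded that the product should lie well above the reactant, and that the transition state should therefore look like the product. The forecaster pictured C2-C5 as already fairly short there, and it thought that C8-C2 would be stretched well beyond a normal single bond. The barrier was expected to be of the size the forecaster judged usual for an alkyl shift joined to the making of a three-membered ring.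

Now the calculation, geometry before energy. The saddle point shows C8-C1 at 1.93 Å and C2-C5 at 2.44 Å and C8-C2 at 2.08 Å at the transition state. On the two forming bonds: C2-C5 at the transition state, 2.44 Å, is longer than C8-C1, 1.93 Å. For what comes next, bond orders are Wiberg bond orders in the IAO basis and charges are IAO charges, at B3LYP-D3(BJ)/def2-SVP on the data set's geometries. On how far each bond has changed: C8-C1 has made 48% of its change in bond order at the transition state, C2-C5 has made 26% of its change in bond order, and C8-C2 has made 65% of its change in bond order. Over all three, the three forming and breaking bonds have made 47% of their change in bond order on average. The former double bond has a bond order of 1.29 for C1-C5. The calculation also gives a synchronicity of 0.78 at the transition state.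

The energies need a convention: the level is B3LYP-D3/TZVP in the gas phase and the energies are given in electronic energy, unless something else is named; a barrier is counted from the reactant as the data set optimised it on its own. The saddle point and the energies, at B3LYP-D3/TZVP, come from the RGD1 data set, which assigned the saddle point to this reaction with a trained classifier and reports no path followed from it at a DFT level; ours, on the data set's geometries, are the bond orders and charges, at B3LYP-D3(BJ)/def2-SVP. The calculation gives a barrier of 102.7 kcal/mol in electronic energy at B3LYP-D3/TZVP in the gas phase (above the reactant as the data set optimised it on its own). For the two sides it gives a reaction energy in electronic energy at B3LYP-D3/TZVP in the gas phase (between the molecules of the two sides, each as the data set optimised it on its own) that comes to 28.9 kcal/mol. The way back has a reverse barrier of 73.9 kcal/mol in electronic energy at B3LYP-D3/TZVP in the gas phase (above the product as the data set optimised it on its own).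

The verdicts come item by item. On the breaking bond: the blind forecast of 2.00 Å for C8-C2 at the transition state was 0.08 Å too short, which counts as a hit. On the ring-closing bond: the forecast of 1.90 Å for C2-C5 was 0.54 Å too short. On the character of the saddle point: the blind forecast that the transition state would be late does not hold: the transition state is central. On the height: the blind forecast of 70.0 kcal/mol for the barrier in electronic energy at B3LYP-D3/TZVP in the gas phase (above the reactant as the data set optimised it on its own) was 32.7 kcal/mol too low.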